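At the reactant end of the path nothing has yet been joined: the drawing shows two separate molecules. One is `c1csc([C:4]#[N+:9][O-:2])c1`. Its chain runs from the thiophene ring through C4 to N9 and on to O2, with a triple bond between C4 and N9, a formal plus charge on N9 and a formal minus charge on O2. The other is `COC[C:3](C)=[S:1]`. There C3 carries a methyl group and a methoxymethyl group and is bound to S1 by a double bond.

The whole step is drawn as `c1csc([C:4]#[N+:9][O-:2])c1.COC[C:3](C)=[S:1]>>COC[C@:3]1(C)[O:2][N:9]=[C:4](c2cccs2)[S:1]1`. The step drawn here, read from left to right, is a 1,3-dipolar cycloaddition of a nitrile oxide to a thiocarbonyl group.

On the right of the drawing, C4 is bonded to S1 and O2 to C3. Two bonds form, C4-S1 and O2-C3, and they close a ring of five atoms: C3, O2, N9, C4 and S1. S1-C3 drops to a single bond. C4-N9 is drawn triple on the left and double on the right. The thiophene ring stays on C4, and the methyl and methoxymethyl groups stay on C3, which is drawn as a stereocentre on the right. The end atoms of the chain, C4 and O2, are the ones that meet S1 and C3.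

Two conventions come in here. What follows is electronic energy at B3LYP-D3(BJ)/def2-SVP in the gas phase, with each barrier counted from the complex of the two partners, wherever nothing else is named. By bond order is meant the Wiberg bond order in the IAO basis, by charge the IAO charge.

The four atoms to watch are C4 and S1 on one side, O2 and C3 on the other. How far apart do these pairs stand on the climb? Once 26% of the stretch of the path in which the bonds change lies behind, the electronic energy at B3LYP-D3(BJ)/def2-SVP in the gas phase has come to 8.1 kcal/mol above the complex of the two partners; C4-S1 measures 2.60 Å (bond order 0.15), O2-C3 measures 2.40 Å (0.14).

Where on the path does the transition state lie? 36% of the stretch of the path in which the bonds change lies before the transition state.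

How high does it stand? The climb comes out as a barrier of 8.9 kcal/mol at B3LYP-D3(BJ)/def2-SVP in the gas phase, in electronic energy, above the complex of the two partners. Beside it stands a barrier of 10.1 kcal/mol at ωB97M-V/def2-TZVP//B3LYP-D3(BJ)/def2-SVP in the gas phase, in electronic energy, above the complex of the two partners.

At the transition state the reacting atoms form a ring of five atoms. How far have the two forming bonds come there? At the transition state the two forming bonds stand, on average, at 24% of their change in bond order; under 40% counts as early and over 60% as late, so it is early; the per cent of the stretch measures something else, the place on the way. Along the path the bonds change in one stage.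

What do C4-S1 and O2-C3 measure on the far side of the transition state, at the close of the stretch? Once 99% of the stretch of the path in which the bonds change lies behind, the electronic energy at B3LYP-D3(BJ)/def2-SVP in the gas phase has come to 23.4 kcal/mol below the complex of the two partners; C4-S1 measures 1.87 Å (bond order 0.97), O2-C3 measures 1.50 Å (0.88). At 99% of that stretch the path is not yet at its end: the energy there lies 8.3 kcal/mol above the minimum at the product end of the path. The calculation arrives at a reaction energy of -31.7 kcal/mol at B3LYP-D3(BJ)/def2-SVP in the gas phase, in electronic energy, between the minima at the two ends of the path. B3LYP-D3(BJ)/def2-SVP puts this step's reaction energy too high: on the same geometries ωB97M-V/def2-TZVP gives -41.8 kcal/mol.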